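`FC(F)(F)[C:3]1=[C:1](C(F)(F)F)[C@@:9]2(c3ccncc3)O[C@@H:8]1[CH:6]=[CH:7]2`

Two trifluoromethyl groups, one on C1 and one on C3, and a pyridine ring, joined to C9 through the carbon opposite its nitrogen, are the groups at the reacting atoms of `FC(F)(F)[C:3]1=[C:1](C(F)(F)F)[C@@:9]2(c3ccncc3)O[C@@H:8]1[CH:6]=[CH:7]2>>FC(F)(F)[C:3]#[C:1]C(F)(F)F.c1cc(-[c:9]2o[cH:8][cH:6][cH:7]2)ccn1`. The step drawn here, read from left to right, is a retro-Diels-Alder loss of an alkyne from a 7-oxanorbornadiene to a furan.

The reactant is a bicycle. A six-membered carbon ring runs through C9, C1, C3, C8, C6 and C7, and an oxygen atom bridges its opposite atoms C9 and C8, giving two five-membered rings that share this oxygen. C9 and C8 are the bridgeheads. C9 carries no hydrogen: it is bonded to the oxygen, C1, C7 and the pyridine ring. C8 is bonded to the oxygen, C3, C6 and one hydrogen. Each of the two carbon bridges holds a double bond. C3-C1 has a trifluoromethyl group at each end, and C7-C6 has one hydrogen on each carbon.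

Two bonds break, C9-C1 and C8-C3: these are the single bonds that tie the substituted bridge to the bridgeheads. C3-C1 rises to a triple bond and keeps its two trifluoromethyl groups, which makes it the alkyne. In the remaining part, C9-C7 rises to a double bond, C6-C8 rises to a double bond, and C7-C6 drops to a single bond. The oxygen keeps its bonds to C9 and C8, and the new furan ring bears the pyridine ring on C9 and one hydrogen on each of C8, C6 and C7. The bonds of the pyridine ring stand unchanged on both sides of the arrow.

Barriers from the reactant at its lowest located minimum, in electronic energy, in the gas phase, on geometries optimised at B3LYP-D3(BJ)/def2-SVP. At B3LYP/def2-SVP this step's barrier is 28.2 kcal/mol, at B3LYP-D3(BJ)/def2-SVP 28.8 kcal/mol: a move by +0.6 kcal/mol. Eight of ten of the 153 steps of its class computed alike show a move between -0.5 kcal/mol and +0.7 kcal/mol, with a median of -0.1 kcal/mol: this step lies inside that span. A small median move, -0.1 kcal/mol: on a next step of this class computed alike allow for 0.8 kcal/mol around the barrier at B3LYP/def2-SVP with the median added: so near the sum came to the barrier at B3LYP-D3(BJ)/def2-SVP in eight of ten or more of these steps. For this step the sum is 28.1 kcal/mol and the barrier at B3LYP-D3(BJ)/def2-SVP 28.8 kcal/mol: 0.7 kcal/mol apart, within the allowance. On the same geometries the more reliable ωB97M-V/def2-TZVP gives this step a barrier of 35.9 kcal/mol.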